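In `C=C[N:2]=[N+:6]=[N-:9].C[C:1]#[C:3]C(F)F>>C=C[n:2]1[n:6][n:9][c:3](C(F)F)[c:1]1C`, a vinyl group sits on N2, at one end of the azide chain of three nitrogens; N6 stands in the middle and N9 at the other end. The alkyne carries a methyl group on C1 and a difluoromethyl group on C3.

What has to change? Across the arrow, N2 is joined to C1 and N9 to C3. Two bonds form, N2-C1 and N9-C3, so the product holds a ring of five atoms: N2, N6, N9, C3 and C1. The vinyl group stays on N2, the methyl group on C1 and the difluoromethyl group on C3.

The step drawn here, read from left to right, is a 1,3-dipolar cycloaddition of an azide to an alkyne.

Where do the structures come from? The saddle point and the minima on both sides were optimised at B3LYP-D3(BJ)/def2-SVP, in gas phase. At the saddle point, the reacting atoms form a ring of five atoms. Every other level here is a single point on those geometries.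

Three questions stand open. How high is the barrier at each level? What reaction energy does each level give? How far does each level stand from the geometry's own?

The barrier comes first. Barriers are counted from the complex of the two partners; unless something else is named they are given in electronic energy, in the gas phase, at B3LYP-D3(BJ)/def2-SVP. The step from this azide and this alkyne has a barrier of 18.6 kcal/mol above the complex of the two partners, in electronic energy at B3LYP-D3(BJ)/def2-SVP in the gas phase. With another basis set, the calculation finds a barrier of 17.7 kcal/mol above the complex of the two partners, in electronic energy at B3LYP-D3(BJ)/6-31G(d)//B3LYP-D3(BJ)/def2-SVP in the gas phase. A different functional with its own basis set brings a barrier of 25.1 kcal/mol above the complex of the two partners, in electronic energy at ωB97X-D/def2-TZVP//B3LYP-D3(BJ)/def2-SVP in the gas phase.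

Now the two ends of the path, the complex and the ring. The step has a -69.3 kcal/mol reaction energy between the minima at the two ends of the path, in electronic energy at B3LYP-D3(BJ)/def2-SVP in the gas phase. With the other basis set, there stands a -70.5 kcal/mol reaction energy between the minima at the two ends of the path, in electronic energy at B3LYP-D3(BJ)/6-31G(d)//B3LYP-D3(BJ)/def2-SVP in the gas phase. The remaining level brings a -69.8 kcal/mol reaction energy between the minima at the two ends of the path, in electronic energy at ωB97X-D/def2-TZVP//B3LYP-D3(BJ)/def2-SVP in the gas phase.

What separates each barrier from the one at the geometry's own level? Taking the basis set first, in electronic energy in the gas phase, the change from B3LYP-D3(BJ)/def2-SVP to B3LYP-D3(BJ)/6-31G(d)//B3LYP-D3(BJ)/def2-SVP moves the barrier, counted from the complex of the two partners, by 0.9 kcal/mol, which counts as about the same. For the remaining level, in electronic energy in the gas phase, the change from B3LYP-D3(BJ)/def2-SVP to ωB97X-D/def2-TZVP//B3LYP-D3(BJ)/def2-SVP raises the barrier, counted from the complex of the two partners, by 6.5 kcal/mol.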